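I start with what is drawn. One partner is `CC(=O)[C:7]#[N+:1][O-:4]`. Its carbon C7 carries an acetyl group, and nitrogen N1 sits between C7 and oxygen O4. The other partner is `C[C:5](C=O)=[CH2:9]`. Its carbon C5 carries a methyl group and an aldehyde group. C9 is a plain methylene end.

Now the bonds. C7-C5 forms. O4-C9 forms. That closes a ring, and the product is `CC(=O)[C:7]1=[N:1][O:4][CH2:9][C@@:5]1(C)C=O`. In the product C5 is bonded to four carbons. At the transition state the reacting atoms form a ring of five atoms.

How high is the climb? The forecaster reasoned that the acetyl group leaves the first partner poor in electrons. It reasoned that the aldehyde does the same to the alkene, so that charge transfer would help little. The forecaster thought that bonding at a carbon with two substituents would add to the barrier. Against this, it reasoned that the nitrogen-oxygen partner is reactive by nature and that the methylene end is open.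

And the energy released? The forecaster expected a strong release, because two sigma bonds should replace two pi bonds. It thought that the lost conjugation between alkene and aldehyde would cost a small amount.

I need a convention before any energy: barriers are counted from the separated molecules; unless something else is named they are given in electronic energy, in the gas phase, at ωB97M-V/def2-TZVP//B3LYP-D3(BJ)/def2-SVP. For this saddle point I get a barrier of 13.3 kcal/mol in electronic energy above the separated molecules at ωB97M-V/def2-TZVP//B3LYP-D3(BJ)/def2-SVP in the gas phase. On the barrier, the blind forecast of 13.0 kcal/mol for the barrier in electronic energy above the separated molecules at ωB97M-V/def2-TZVP//B3LYP-D3(BJ)/def2-SVP in the gas phase was 0.3 kcal/mol too low, which counts as a hit. The product side comes next, with a -48.3 kcal/mol reaction energy in electronic energy between the separate, relaxed molecules of the two sides at ωB97M-V/def2-TZVP//B3LYP-D3(BJ)/def2-SVP in the gas phase. The blind forecast of -45.0 kcal/mol for the reaction energy in electronic energy between the separate, relaxed molecules of the two sides at ωB97M-V/def2-TZVP//B3LYP-D3(BJ)/def2-SVP in the gas phase was 3.3 kcal/mol too high.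

Next I change the starting point of the count. The same saddle point then shows a barrier of 16.9 kcal/mol in electronic energy above the complex of the two partners at ωB97M-V/def2-TZVP//B3LYP-D3(BJ)/def2-SVP in the gas phase.

Then I keep the geometries and change the level. Side by side, with the saddle point and the minima on both sides kept as optimised at B3LYP-D3(BJ)/def2-SVP, the barrier in electronic energy above the separated molecules in the gas phase comes to 8.6 kcal/mol at B3LYP-D3(BJ)/def2-SVP, 7.0 kcal/mol at B3LYP-D3(BJ)/6-31G(d), 13.8 kcal/mol at ωB97X-D/6-311+G(d,p) and 13.3 kcal/mol at ωB97M-V/def2-TZVP.

The medium remains. For acetonitrile, going from the gas phase to the SMD (solvation model based on density) continuum model of acetonitrile at B3LYP-D3(BJ)/def2-SVP, in electronic energy, raises the barrier, counted from the separated molecules, by 1.6 kcal/mol. For toluene, going from the gas phase to the SMD (solvation model based on density) continuum model of toluene at B3LYP-D3(BJ)/def2-SVP, in electronic energy, raises the barrier, counted from the separated molecules, by 1.6 kcal/mol.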